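Which bonds have to be made and broken in `O=C(C(F)(F)F)[C:9]#[N+:2][S-:4].C/[N:8]=[CH:3]/CC(F)F>>C[N:8]1[S:4][N:2]=[C:9](C(=O)C(F)(F)F)[C@@H:3]1CC(F)F`: C9-C3 and S4-N8 alone, or others as well?

The step drawn here, read from left to right, is a 1,3-dipolar cycloaddition of a nitrile sulfide to an imine.

This way round is one of two ways in which these two partners could add; calculation alone does not settle which way such partners take in an experiment.

What are the two molecules on the left? The nitrile sulfide `O=C(C(F)(F)F)[C:9]#[N+:2][S-:4]` is a chain of S4, N2 and C9. S4 is its end atom and carries a formal negative charge, N2 carries a formal positive charge, and N2 is triple-bonded to C9. C9 also bears the trifluoroacetyl group. The imine `C/[N:8]=[CH:3]/CC(F)F` has a double bond between C3 and N8. N8 bears a methyl group, C3 bears a hydrogen and a difluoroethyl group, and the two carbon groups are drawn trans across that double bond.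

What stands on the right? The product `C[N:8]1[S:4][N:2]=[C:9](C(=O)C(F)(F)F)[C@@H:3]1CC(F)F` holds a ring of five atoms and carries no formal charge.

Which bonds are new? C9-C3 forms and joins the carbon end of the nitrile sulfide to the carbon of the imine. S4-N8 forms and joins the sulfur end to the imine nitrogen. The ring runs N8, S4, N2, C9, C3 and closes at N8.

Which bonds change without being new? C9-N2, triple on the left, is a double bond in the product, and C3-N8 drops to a single bond. No drawn bond breaks.

What sits at the reacting atoms in the product? C3 is a stereocentre, bound to hydrogen, the difluoroethyl group, N8 and C9. C9 carries the trifluoroacetyl group. S4 has two bonds, one to each nitrogen.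

A reaction energy is the difference between the separate, relaxed molecules of the two sides; the geometries come from B3LYP-D3(BJ)/def2-SVP and stay the same at both levels; the energies are electronic, in the gas phase.

From B3LYP-D3(BJ)/def2-SVP to B3LYP-D3(BJ)/def2-TZVP this step's reaction energy goes from -34.9 kcal/mol to -31.5 kcal/mol: a shift of +3.4 kcal/mol.

In this class, with 69 steps counted, shifts run from +3.6 kcal/mol to +6.6 kcal/mol in eight cases of ten, with a median of +5.1 kcal/mol; this step is not among those counted; it lies under that span.

Given a further step of the class, its reaction energy at B3LYP-D3(BJ)/def2-SVP plus 5.1 kcal/mol stands for the one at B3LYP-D3(BJ)/def2-TZVP; the margin is 1.5 kcal/mol, that span's farthest reach from its median; it is the shift's spread that the margin measures: how near either level comes to the true value is another matter.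

On this step: -34.9 kcal/mol plus 5.1 kcal/mol gives -29.8 kcal/mol; the value computed at B3LYP-D3(BJ)/def2-TZVP is -31.5 kcal/mol; the difference, 1.7 kcal/mol, is outside the margin. With the geometries unchanged, a better level, ωB97M-V/def2-TZVP, gives this step a reaction energy of -45.3 kcal/mol.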